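How high is the barrier for this step, and what does each level of theory give for it?

Start with the bonds that change in `CC[C@@]1(C=O)C[C@@H:8]2[C:2](=O)[O:5][C@H:1]1[CH:9]=[CH:6]2>>O=[C:2]=[O:5].CC[C@@]1(C=O)C[CH:8]=[CH:6][CH:9]=[CH:1]1`: C8-C2 breaks and C1-O5 breaks. No pair of separate atoms is joined. What gets made is double bonds between atoms that are already neighbours: C8-C6 rises to a double bond, C9-C1 rises to a double bond and O5-C2 rises to a double bond, while C6-C9 drops to a single bond. In the drawn reactant, three bridges join C1 and C8: C2 with O5, C9 with C6, and the two-carbon chain that holds the ethyl and formyl groups. C2 and O5 leave with the second oxygen as `O=C=O`, and the six-membered ring that stays, `CC[C@]1(C=O)[CH:1]=[CH:9][CH:6]=[CH:8]C1`, has both of those groups on the carbon beside C1.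

The step drawn here, read from left to right, is a retro-Diels-Alder loss of carbon dioxide from the bicyclic adduct of a 2-pyrone and an alkene.

The saddle point and the minima on both sides were optimised at B3LYP-D3(BJ)/def2-SVP in the gas phase, and every other level below is a single point on those geometries. How high does the saddle point stand above the reactant? What reaction energy goes with it? And what do the other levels give for both?

Energies are given in electronic energy at B3LYP-D3(BJ)/def2-SVP in the gas phase, unless something else is named, and a barrier is counted from the reactant at its lowest located minimum. Begin with the level that found the geometries. The calculation finds a barrier of 31.9 kcal/mol in electronic energy above the reactant at its lowest located minimum at B3LYP-D3(BJ)/def2-SVP in the gas phase. The step as a whole has a reaction energy in electronic energy between the separate, relaxed molecules of the two sides at B3LYP-D3(BJ)/def2-SVP in the gas phase that comes to -3.5 kcal/mol.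

Take B3LYP/def2-SVP next, which shares its basis set with the level of the geometries. The saddle point carries a barrier of 32.6 kcal/mol in electronic energy above the reactant at its lowest located minimum at B3LYP/def2-SVP//B3LYP-D3(BJ)/def2-SVP in the gas phase. For the whole step there is a reaction energy in electronic energy between the separate, relaxed molecules of the two sides at B3LYP/def2-SVP//B3LYP-D3(BJ)/def2-SVP in the gas phase that comes to -9.6 kcal/mol. From B3LYP-D3(BJ)/def2-SVP to B3LYP/def2-SVP//B3LYP-D3(BJ)/def2-SVP the barrier, counted from the reactant at its lowest located minimum, moves by 0.7 kcal/mol, which counts as about the same; both barriers are in electronic energy in the gas phase.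

Another basis set comes with B3LYP/6-31G(d). Its saddle point has a barrier of 31.6 kcal/mol in electronic energy above the reactant at its lowest located minimum at B3LYP/6-31G(d)//B3LYP-D3(BJ)/def2-SVP in the gas phase. The two sides of the step show a reaction energy in electronic energy between the separate, relaxed molecules of the two sides at B3LYP/6-31G(d)//B3LYP-D3(BJ)/def2-SVP in the gas phase that comes to -8.1 kcal/mol. From B3LYP-D3(BJ)/def2-SVP to B3LYP/6-31G(d)//B3LYP-D3(BJ)/def2-SVP the barrier, counted from the reactant at its lowest located minimum, moves by 0.3 kcal/mol, which counts as about the same; both barriers are in electronic energy in the gas phase.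

Then comes B3LYP-D3(BJ)/def2-TZVP, which differs from the level of the geometries in its basis set alone. The calculation arrives at a barrier of 29.3 kcal/mol in electronic energy above the reactant at its lowest located minimum at B3LYP-D3(BJ)/def2-TZVP//B3LYP-D3(BJ)/def2-SVP in the gas phase. The whole step carries a reaction energy in electronic energy between the separate, relaxed molecules of the two sides at B3LYP-D3(BJ)/def2-TZVP//B3LYP-D3(BJ)/def2-SVP in the gas phase that comes to -10.3 kcal/mol. From B3LYP-D3(BJ)/def2-SVP to B3LYP-D3(BJ)/def2-TZVP//B3LYP-D3(BJ)/def2-SVP the barrier, counted from the reactant at its lowest located minimum, falls by 2.6 kcal/mol; both barriers are in electronic energy in the gas phase.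

Two further functionals stand on that basis set, PBE0-D3(BJ)/def2-TZVP and ωB97M-V/def2-TZVP. The first of them yields a barrier of 35.5 kcal/mol in electronic energy above the reactant at its lowest located minimum at PBE0-D3(BJ)/def2-TZVP//B3LYP-D3(BJ)/def2-SVP in the gas phase. Its figure for the whole step is a reaction energy in electronic energy between the separate, relaxed molecules of the two sides at PBE0-D3(BJ)/def2-TZVP//B3LYP-D3(BJ)/def2-SVP in the gas phase that comes to -1.2 kcal/mol. From B3LYP-D3(BJ)/def2-SVP to PBE0-D3(BJ)/def2-TZVP//B3LYP-D3(BJ)/def2-SVP the barrier, counted from the reactant at its lowest located minimum, rises by 3.6 kcal/mol; both barriers are in electronic energy in the gas phase.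

The second yields a barrier of 38.9 kcal/mol in electronic energy above the reactant at its lowest located minimum at ωB97M-V/def2-TZVP//B3LYP-D3(BJ)/def2-SVP in the gas phase. Beside that barrier stands a reaction energy in electronic energy between the separate, relaxed molecules of the two sides at ωB97M-V/def2-TZVP//B3LYP-D3(BJ)/def2-SVP in the gas phase that comes to -2.2 kcal/mol. From B3LYP-D3(BJ)/def2-SVP to ωB97M-V/def2-TZVP//B3LYP-D3(BJ)/def2-SVP the barrier, counted from the reactant at its lowest located minimum, rises by 7.0 kcal/mol; both barriers are in electronic energy in the gas phase.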